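`O=[C:7]=[C:9](Cl)Cl.CCC[C:3]#[C:5]C(F)(F)F`

How far does the group on C3 shift the barrier when a ketene closes a ring with a trifluoromethyl alkyne, and which other quantity changes from member to member?

The reaction is the same in all five members, and the propyl member can stand for the others: `O=[C:7]=[C:9](Cl)Cl.CCC[C:3]#[C:5]C(F)(F)F>>CCC[C:3]1=[C:5](C(F)(F)F)[C:9](Cl)(Cl)[C:7]1=O`. The ketene `O=[C:7]=[C:9](Cl)Cl` is common to the whole series. Its carbonyl carbon is C7, and the carbon bearing two chlorines is C9. In the alkyne `CCC[C:3]#[C:5]C(F)(F)F`, C5 bears the trifluoromethyl group and C3 bears the group that varies. Two bonds form, C9-C5 and C7-C3. C9-C7 drops to a single bond, and C3-C5 is drawn as a triple bond in the reactant and as a double bond in the product. The product `CCCC1=C(C(F)(F)F)C(Cl)(Cl)C1=O` holds a four-membered ring with a carbonyl group in it.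

The variation therefore sits directly on one of the four reacting carbons. Four members bond C3 to carbon: besides the propyl alkyne, these are the isobutyl alkyne `CC(C)C[C:3]#[C:5]C(F)(F)F`, the ethyl alkyne `CC[C:3]#[C:5]C(F)(F)F` and the cyclobutyl alkyne `FC(F)(F)[C:5]#[C:3]C1CCC1`. The ethyl and propyl groups are unbranched chains, the isobutyl group branches at its second carbon, and the cyclobutyl group places a ring carbon on C3. The isopropoxy alkyne `CC(C)O[C:3]#[C:5]C(F)(F)F` stands apart as drawn, with oxygen on C3.

How high are the barriers? Unless something else is named, barriers are counted from the complex of the two partners and given in electronic energy, in the gas phase, at ωB97M-V/def2-TZVP//B3LYP-D3(BJ)/def2-SVP. Taking the propyl and isobutyl members as a pair, the barrier in electronic energy above the complex of the two partners at ωB97M-V/def2-TZVP//B3LYP-D3(BJ)/def2-SVP in the gas phase for the propyl member, 27.3 kcal/mol, and that for the isobutyl member, 27.5 kcal/mol, are about the same. With oxygen on C3, the calculation finds a barrier for the isopropoxy member of 27.4 kcal/mol in electronic energy above the complex of the two partners at ωB97M-V/def2-TZVP//B3LYP-D3(BJ)/def2-SVP in the gas phase. For the remaining pair, the barrier in electronic energy above the complex of the two partners at ωB97M-V/def2-TZVP//B3LYP-D3(BJ)/def2-SVP in the gas phase for the ethyl member, 26.4 kcal/mol, and that for the cyclobutyl member, 27.3 kcal/mol, are about the same. The five barriers cover a range of 1.1 kcal/mol between the lowest and the highest value of the barrier in electronic energy above the complex of the two partners at ωB97M-V/def2-TZVP//B3LYP-D3(BJ)/def2-SVP in the gas phase in the series. Beside it stands a range of 2.8 kcal/mol between the lowest and the highest value of the barrier in electronic energy above the complex of the two partners at B3LYP-D3(BJ)/def2-SVP in the gas phase in the series.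

Which other quantity changes from member to member? Take the reaction energy to begin with. The propyl alkyne comes with a reaction energy for the propyl member of -50.4 kcal/mol in electronic energy between the minima at the two ends of the path at ωB97M-V/def2-TZVP//B3LYP-D3(BJ)/def2-SVP in the gas phase. The cyclobutyl alkyne has a reaction energy for the cyclobutyl member of -50.8 kcal/mol in electronic energy between the minima at the two ends of the path at ωB97M-V/def2-TZVP//B3LYP-D3(BJ)/def2-SVP in the gas phase. The ethyl alkyne has a reaction energy for the ethyl member of -51.1 kcal/mol in electronic energy between the minima at the two ends of the path at ωB97M-V/def2-TZVP//B3LYP-D3(BJ)/def2-SVP in the gas phase. For the isobutyl alkyne the value is a reaction energy for the isobutyl member of -51.7 kcal/mol in electronic energy between the minima at the two ends of the path at ωB97M-V/def2-TZVP//B3LYP-D3(BJ)/def2-SVP in the gas phase. The oxygen-bearing alkyne ends the list with a reaction energy for the isopropoxy member of -54.9 kcal/mol in electronic energy between the minima at the two ends of the path at ωB97M-V/def2-TZVP//B3LYP-D3(BJ)/def2-SVP in the gas phase.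

Now the transition state itself. Bond orders are Wiberg bond orders in the IAO basis and charges are IAO charges, at B3LYP-D3(BJ)/def2-SVP. Where on the path does it stand? The transition state is early in all five members.

Of the two new bonds, which has come further? At the transition state of the propyl member, C7-C3 is further along than C9-C5. The same question put to the oxygen-bearing alkyne and to the cyclobutyl alkyne has this answer: at the transition state of the isopropoxy member, C7-C3 is further along than C9-C5, and at the transition state of the cyclobutyl member, C9-C5 is less advanced than C7-C3.

How far has each bond travelled in each member? In rising order of the share of its change in bond order that C7-C3 has made at the transition state: the isopropoxy member, 45%; the propyl member, 51%, and the ethyl member, 52%, and the isobutyl member, 52%, and the cyclobutyl member, 56%, about the same. For the other new bond, C9-C5 has covered 11% of the way to its product bond order at the transition state of the isopropoxy member, and C9-C5 has covered 15% of the way to its product bond order at the transition state of the cyclobutyl member. The optimised structures have C9-C5 at 2.86 Å at the transition state of the isopropoxy member and C9-C5 at 2.76 Å at the transition state of the cyclobutyl member.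

What do the charges on the two alkyne carbons do, given that the variation sits on one of them? In rising order of the charge on C3 at the transition state: the cyclobutyl member, 0.05 e, and the ethyl member, 0.06 e, and the isobutyl member, 0.06 e, and the propyl member, 0.06 e, about the same; the isopropoxy member, 0.24 e. At the neighbouring carbon, in rising order of the charge on C5 at the transition state: the isopropoxy member, -0.13 e; the isobutyl member, -0.03 e, and the cyclobutyl member, -0.02 e, and the ethyl member, -0.02 e, and the propyl member, -0.02 e, about the same.

And the two ketene carbons? The isopropoxy alkyne brings C9 with a charge of -0.18 e at the transition state of the isopropoxy member and C7 with a charge of 0.31 e. The propyl alkyne brings C9 with a charge of -0.18 e at the transition state of the propyl member and C7 with a charge of 0.31 e.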